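Which bonds have to be made and broken in `C[Si](C)(C)O[C:8](=[CH2:4])[CH2:7][O:3][S@:9](C)=O>>C[Si](C)(C)O[C:8]([CH2:4][S@@:9](C)(=O)=[O:3])=[CH2:7]`? C4-S9 forms and C7-O3 breaks.

As drawn, from left to right, this step is a [2,3] rearrangement of an allyl sulfinate to an allyl sulfone.

What is the reactant? C8 is an alkene carbon bearing a trimethylsilyloxy group. It is double-bonded to the methylene end C4 and single-bonded to the methylene carbon C7, which carries O3. O3 links C7 to S9, and S9 also bears a methyl group and a doubly bonded oxygen.

What is the product? C4 is a methylene carbon bonded to C8 and S9, and C7 is the methylene end of the alkene. S9 is the sulfur of a sulfone, bearing C4, the methyl group, O3 and the other oxygen.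

What becomes of the remaining bonds among these atoms? C4-C8 drops to a single bond, C8-C7 rises to a double bond, and O3-S9 rises to a double bond.

Which atoms make up the saddle point's ring? C4, C8, C7, O3 and S9 form a ring of five atoms there.

Barriers are heights above the reactant at its lowest located minimum; every barrier here is an electronic energy at B3LYP-D3(BJ)/def2-SVP; nothing was optimised in a solvent model: the gas-phase geometries are kept, and the energy in such a model is computed on them as they are. In the gas phase this step's barrier is 38.4 kcal/mol; in a conductor-like polarizable continuum model of toluene it is 36.7 kcal/mol; the shift with the change of medium is -1.7 kcal/mol. Taking the 96 counted steps of the class together, the shifts centre on a median of -1.7 kcal/mol, with eight of ten inside -2.4 kcal/mol to -1.4 kcal/mol; this step belongs to those counted and lies within that span. With a further step of the class in view, to get the barrier in the conductor-like model of toluene, take 1.7 kcal/mol off the one in the gas phase, the margin being 0.7 kcal/mol, the span's greatest distance from the median; what the margin covers is the shift's spread among the counted steps, not a model's error. For the step at hand, 38.4 kcal/mol less 1.7 kcal/mol gives 36.7 kcal/mol, the very value computed in the conductor-like model of toluene, to the tenth; without the 1.7 kcal/mol of the rule the gap is 1.7 kcal/mol.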